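`C=[C:13](O)[CH:6](O)[C:9](=O)[NH2:8]>>O=[C:9]=[CH:6]O.C=[C:13](O)[NH2:8]` is the first reaction on the board today, and you begin with its four named atoms. C13 is an enol carbon: it holds the unlabelled methylene end through a carbon-carbon double bond, it bears a hydroxyl group, and a single bond joins it to C6. C6 is the saturated carbon in the middle of the molecule, with one hydrogen and a hydroxyl group of its own, and it stands between C13 and C9. C9 is the carbonyl carbon of a primary amide, double-bonded to its oxygen and single-bonded to N8. N8 is the amide nitrogen, and it bears two hydrogens. Read along the molecule and you pass four carbons in one unbranched chain, with three oxygens and one nitrogen attached to it.

`[H]/N=[C:14](\[NH:1][NH:5][NH2:12])[CH3:4]>>[CH4:4].N=[C:14]=[NH:1].[H]/[N:12]=[N:5]/[H]` is the second reaction, and it has six named atoms. C14 is a carbon with three neighbours: an unlabelled imine nitrogen with one hydrogen, joined by a double bond, then N1 and C4, each joined by a single bond. C4 is the carbon of a methyl group and bears three hydrogens. N1, N5 and N12 make an unbranched chain of three nitrogens linked by single bonds. N1 and N5 bear one hydrogen each. N12 stands at the open end of that chain and bears two hydrogens, and one of those two is called H12 here, though the drawing gives it no label of its own. The whole molecule holds two carbons and four nitrogens, and oxygen appears nowhere in it.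

Now follow the bonds of the first reaction. What does N8 do? It changes carbons: C13-N8 forms, and C9-N8 breaks. In the same step C6-C13 breaks, which cuts the chain between C13 and C6. C6-C9 rises to a double bond. That is one bond formed, two broken and one changed in order, and all of them run among the same four atoms: C13, C6, C9 and N8. At the transition state these reacting atoms form a ring of four atoms.

On the right of the arrow stand two molecules. One is `O=[C:9]=[CH:6]O`: C9 keeps its oxygen and now sits between two double bonds, one to that oxygen and one to C6, while C6 keeps its hydrogen and its hydroxyl group. The other is `C=[C:13](O)[NH2:8]`: C13 keeps the methylene end and its hydroxyl group, and it now carries N8 with both of its hydrogens. Every hydrogen stays on the atom that held it on the left. The amide group has disappeared; in its place you find a two-carbon unit with cumulated double bonds, and an enol whose hydroxyl carbon also carries an amino group.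

Turn to the second reaction, where six bonds change. C4-H12 forms, and it is the one bond that forms here. N12-H12 breaks, N5-N1 breaks and C4-C14 breaks, three bonds in all. N5-N12 rises to a double bond, and C14-N1 rises to a double bond. Walk round the atoms involved: H12, N12, N5, N1, C14, C4, and from C4 back to H12. At the transition state these reacting atoms form a ring of six atoms. H12 goes from nitrogen to carbon along that ring, while the chain of three nitrogens comes apart between N1 and N5 and the methyl group comes away from C14.

What stands on the right this time? Three molecules. `[CH4:4]` is methane: C4 with its three original hydrogens and the former H12. `N=[C:14]=[NH:1]` has C14 between two double bonds, one to N1 and one to the imine nitrogen, each of those nitrogens with one hydrogen. `[H]/[N:12]=[N:5]/[H]` is N12 double-bonded to N5, with one hydrogen on each. The methyl group, the imine and the nitrogen chain of the left-hand molecule have all gone, and three separate molecules stand in their place.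

Now put the two drawings side by side. Both reactants are open chains, and a ring appears in neither drawing, on either side of the arrow. Both reactions break one carbon-carbon bond. Both leave one carbon standing between two double bonds, flanked by oxygen and carbon in the first reaction and by two nitrogens in the second. Both end with one molecule split into separate products, two in the first reaction and three in the second. The contrasts are just as plain on the page. The first reaction has an amide, two hydroxyl groups and an enol double bond, and the second has a methyl group, an imine and a chain of nitrogens. In the first reaction a nitrogen with its two hydrogens changes carbons; in the second a single hydrogen goes from nitrogen to carbon. The ring of reacting atoms has four atoms in the first reaction and six in the second. Seen from the atoms that change their bonds, in the second reaction a hydrogen is among the atoms whose bonds form or break, in the first reaction none is; both start from one molecule and end as more than one; the two are paired because their electronic barriers lie within 5.0 kcal/mol, their heavy atoms within three, they share no molecule and are not of one class.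

Every species in both drawings is drawn neutral, and those structures are what the calculation starts from. The level is ωB97M-V/def2-TZVP on geometries from B3LYP-D3(BJ)/def2-SVP in the gas phase throughout; each barrier is counted from the minimum at the reactant end of the path. A frequency calculation at B3LYP-D3(BJ)/def2-SVP gives the zero-point and thermal terms; the temperature is 298.15 K. The barrier of the first reaction, kind by kind, in kcal/mol: 97.1 (electronic energy), 93.2 (with zero-point energy), 93.2 (enthalpy), 93.8 (free energy, harmonic, 1 atm), 93.3 (free energy, low modes after Grimme, 1 M). The barrier of the second reaction, kind by kind, in kcal/mol: 99.2 (electronic energy), 92.8 (with zero-point energy), 93.2 (enthalpy), 92.2 (free energy, harmonic, 1 atm), 92.4 (free energy, low modes after Grimme, 1 M).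

Count the species on the left of each arrow again: one in the first reaction, and one in the second. From 1 atm to 1 M neither free-energy barrier moves: in each reaction one species becomes one saddle point. Apart from the standard state, the last step moves the first reaction's barrier by -0.5 and the second's by +0.2 kcal/mol: the low modes' treatment after Grimme.

In electronic energy the second reaction's barrier is the higher by 2.1 kcal/mol; in free energy (low modes after Grimme, 1 M) the two lie within 1.0 kcal/mol of each other: the gap has closed to within that mark. Step by step, the first reaction's barrier less the second's changes by +2.5 with zero-point energy, by -0.4 on the way to enthalpy, by +1.6 on the way to free energy and by -0.7 kcal/mol in the last step: together +3.0 kcal/mol, from -2.1 kcal/mol in electronic energy to +0.9 kcal/mol in free energy (low modes after Grimme, 1 M); a plus raises the first reaction's barrier against the second's. Of the four steps zero-point energy moves the gap most; among pairs of this kind (a hydrogen at the changing bonds in one reaction alone; both from one molecule to more than one) drawn as this one is, computed alike, in which one step leads at all, it is that step in 81 of every 100; what zero-point energy gives, the last step takes back in part. Adding zero-point energy moves the second reaction's barrier by -6.4 and the first reaction's by -3.9 kcal/mol: the second reaction's step is the lower by 2.5 kcal/mol.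

The bond N12-H12 sits at the open end of the nitrogen chain of the second reaction, where N12 holds the named hydrogen H12 beside an unnamed one. Above 2,500 cm-1 the first reaction has seven modes in the reactant and seven at the saddle point, the second eight and seven; in both the first count equals the number of bonds to hydrogen atoms; N12-H12, the one bond to hydrogen that breaks in the second reaction, stands beside one such mode that is missing at its saddle point; the first reaction has no bond to hydrogen that breaks and keeps every such mode. On the drawings, the hydrogens of the first reaction's molecule sit on carbon, oxygen and nitrogen, and those of the second reaction's molecule on carbon and nitrogen: of the two zero-point steps the modes above 2,500 cm-1 give -1.1 in the first reaction and -5.2 kcal/mol in the second, 4.1 kcal/mol apart, the lower in the second reaction; all other modes together give -2.8 in the first and -1.2 kcal/mol in the second. Look again at H12, which goes from N12 to C4 in the second reaction as drawn: in this pair, as in 82 of 100 of its kind, the lower zero-point step is that of the reaction with a hydrogen among the atoms whose bonds form or break; here every pair of the kind is counted, whichever step leads, and only the two zero-point steps are compared. The modes above 2,500 cm-1 are the stretches of the bonds to hydrogen; in the second reaction the hydrogen whose bond breaks has no such stretch at the saddle point, and that stretch's zero-point energy comes off the barrier; the modes above 2,500 cm-1 put 4.1 kcal/mol between the two zero-point steps, and all other modes together take back 1.6 kcal/mol of it.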